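A: In `COc1ccc(/[C:8](=[CH:6]/[CH-:4][N+:9]#[C:10]C)[CH3:5])cc1>>COc1ccc([C:8](/[CH:6]=[CH:4]\[N:9]=[CH:10]\C)=[CH2:5])cc1`, H5-C5 has to break and H5-C10 has to form. As drawn, from left to right, this step is a [1,6] shift of hydrogen from a methyl group, cis to the dipole on the far carbon of the vinyl group, to the nitrile carbon of a C-vinyl nitrile ylide, giving a 2-azatriene.

B: What else changes in the drawing?

A: C5-C8 rises to a double bond, C8-C6 drops to a single bond, C6-C4 rises to a double bond, and N9-C10 drops from a triple to a double bond. C8 carries the methoxyphenyl ring and the methyl carbon C5, and C10 carries the other methyl group. In the reactant, C4 bears the formal negative charge and N9 the formal positive charge; the product has neither.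

B: Where do the geometries come from?

A: The saddle point and the minima on both sides were optimised at B3LYP-D3(BJ)/def2-SVP. Every other level is a single point on those geometries.

B: Two questions, then. How high is the climb for moving H5 from C5 to C10 at the level of those geometries, and what number does each other level put on this saddle point?

A: Unless the sentence names something else, read every energy as electronic energy at B3LYP-D3(BJ)/def2-SVP in the gas phase and every barrier as measured from the minimum at the reactant end of the path. The calculation finds a 9.9 kcal/mol barrier above the minimum at the reactant end of the path, in electronic energy at B3LYP-D3(BJ)/def2-SVP in the gas phase.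

B: And with the basis set changed, at B3LYP-D3(BJ)/def2-TZVP?

A: That single point comes out with a 10.8 kcal/mol barrier above the minimum at the reactant end of the path, in electronic energy at B3LYP-D3(BJ)/def2-TZVP//B3LYP-D3(BJ)/def2-SVP in the gas phase.

B: And at PBE0-D3(BJ)/def2-SVP?

A: The saddle point then carries an 8.1 kcal/mol barrier above the minimum at the reactant end of the path, in electronic energy at PBE0-D3(BJ)/def2-SVP//B3LYP-D3(BJ)/def2-SVP in the gas phase.

B: What about the two ends of the path, reactant against product?

A: The geometries' own level has a reaction energy that comes to -17.4 kcal/mol between the minima at the two ends of the path, in electronic energy at B3LYP-D3(BJ)/def2-SVP in the gas phase. The basis-set single point brings a reaction energy that comes to -19.4 kcal/mol between the minima at the two ends of the path, in electronic energy at B3LYP-D3(BJ)/def2-TZVP//B3LYP-D3(BJ)/def2-SVP in the gas phase. The remaining level gives a reaction energy that comes to -17.5 kcal/mol between the minima at the two ends of the path, in electronic energy at PBE0-D3(BJ)/def2-SVP//B3LYP-D3(BJ)/def2-SVP in the gas phase.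

B: Now set each barrier beside the one at the level of the geometries. What does the basis-set change do?

A: Going from B3LYP-D3(BJ)/def2-SVP to B3LYP-D3(BJ)/def2-TZVP//B3LYP-D3(BJ)/def2-SVP, in electronic energy in the gas phase, moves the barrier, counted from the minimum at the reactant end of the path, by 0.9 kcal/mol: the two values count as about the same.

B: And the change to the other single point, for this same saddle point?

A: Going from B3LYP-D3(BJ)/def2-SVP to PBE0-D3(BJ)/def2-SVP//B3LYP-D3(BJ)/def2-SVP, in electronic energy in the gas phase, lowers the barrier, counted from the minimum at the reactant end of the path, by 1.8 kcal/mol.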